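We start at the reactant end of the path, with both partners as drawn on the board, and we write the whole step out with its labels: `C/[N+:4]([O-:1])=[CH:8]/c1ccccc1Cl.CS[C:3]#[C:9]C>>CS[C:3]1=[C:9](C)[C@@H:8](c2ccccc2Cl)[N:4](C)[O:1]1`.

As drawn, from left to right, this step is a 1,3-dipolar cycloaddition of a nitrone to an alkyne.

Let us read the left side slowly. In `C/[N+:4]([O-:1])=[CH:8]/c1ccccc1Cl`, N4 carries the positive formal charge and a methyl group, O1 carries the negative formal charge, and N4 is double-bonded to C8. C8 holds one hydrogen and a benzene ring with a chlorine in the ortho position. In `CS[C:3]#[C:9]C`, C3 and C9 share the triple bond; C3 bears the methylthio group and C9 bears a methyl group.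

Now the right side, `CS[C:3]1=[C:9](C)[C@@H:8](c2ccccc2Cl)[N:4](C)[O:1]1`. We count a five-membered ring there, running O1, N4, C8, C9, C3 and back to O1, and both formal charges are gone. Comparing the two sides, we see two bonds form, C8-C9 and O1-C3. C8-N4 drops to a single bond. C9-C3, triple on the left, stands double on the right. The methyl group on N4, the ring on C8, the methyl group on C9 and the methylthio group on C3 all stay where they are.

Three things are open for us: where the transition state lies on the path, how high it stands, and how far the two forming bonds have come there. We fix our terms now: the setting, unless another is named: electronic energy, B3LYP-D3(BJ)/def2-SVP, the gas phase, with a barrier measured from the complex of the two partners. For the bonds, bond orders are Wiberg bond orders in the IAO basis.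

Let us put a finger on two pairs of atoms, C8 with C9 and O1 with C3. In the calculation, 3% into the stretch of the path in which the bonds change, the electronic energy at B3LYP-D3(BJ)/def2-SVP in the gas phase stands at 13.9 kcal/mol above the complex of the two partners; C8-C9 is 2.64 Å long (bond order 0.06), O1-C3 is 2.53 Å long (0.06).

Where does the transition state lie? The transition state comes at 41% of the stretch of the path in which the bonds change. How high is it? Computed, the climb comes to a 23.3 kcal/mol barrier at B3LYP-D3(BJ)/def2-SVP in the gas phase, in electronic energy, above the complex of the two partners, and beside it stands a 24.8 kcal/mol barrier at ωB97M-V/def2-TZVP//B3LYP-D3(BJ)/def2-SVP in the gas phase, in electronic energy, above the complex of the two partners. How far have the two forming bonds come at the transition state? Early or late is judged here by the bond orders: on average the two forming bonds have come 33% of their way at the transition state (early under 40%, late over 60%), which makes it early; the place on the way, in per cent of the stretch, is a second measure. The path has a single stage.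

We walk on past the saddle point. Then we return to C8-C9 and O1-C3. On the computed path, 99% into the stretch of the path in which the bonds change, the electronic energy at B3LYP-D3(BJ)/def2-SVP in the gas phase stands at 19.3 kcal/mol below the complex of the two partners; C8-C9 is 1.56 Å long (bond order 0.93), O1-C3 is 1.47 Å long (0.94). The point at 99% of that stretch is not the path's end: its energy stands 11.4 kcal/mol above the minimum at the product end of the path. The step as a whole comes out at a -30.7 kcal/mol reaction energy at B3LYP-D3(BJ)/def2-SVP in the gas phase, in electronic energy, between the minima at the two ends of the path.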